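`C[c:8]1[cH:9][cH:3]oc(=O)[cH:1]1.CO[C:5]#[C:2]C`

Two bonds have to be made, C1-C5 and C3-C2, and the list of bonds to break is empty, in the step `C[c:8]1[cH:9][cH:3]oc(=O)[cH:1]1.CO[C:5]#[C:2]C>>CO[C:5]1=[C:2](C)[C@@H:3]2OC(=O)[C@H:1]1[C:8](C)=[CH:9]2`. As drawn, from left to right, this step is a Diels-Alder reaction of a 2-pyrone with an alkyne. Partner A is `C[c:8]1[cH:9][cH:3]oc(=O)[cH:1]1`, which bears C1, C3, C8 and C9, and partner B is `C[C:2]#[C:5]OC`, which bears C2 and C5. Partner A is a ring of six atoms. The remaining changes, as drawn, are changes of bond order: C1-C8 and C9-C3 each drop to a single bond, C8-C9 rises to a double bond, and the triple bond C5-C2 ends as a double bond.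

What sits on the reacting atoms? C1 carries a hydrogen and stands next to the ring carbonyl carbon. C3 carries a hydrogen and is bonded to the ring oxygen. Between them lie C8, which bears a methyl group, and C9, which carries a hydrogen. In partner B, C5 bears the methoxy group and C2 a methyl group. With such different ends on both partners, do the two new bonds grow evenly, or does one run ahead? How far has the whole system travelled at the saddle point? Which partner gives electrons? And what does the step cost?

Distances come first, and the optimised saddle point has 2.44 Å for C1-C5 and 2.11 Å for C3-C2 at the transition state. Distances alone leave the question of progress open, so bond orders have to be brought in. The charges are IAO charges and the bond orders are of Wiberg's kind, in the IAO basis, at B3LYP-D3(BJ)/def2-SVP. At the transition state, C1-C5 is less advanced than C3-C2. The bond order of C1-C5 at the transition state, 0.23, is smaller than that of C3-C2, 0.39. Measured against the whole change, C1-C5 stands at 24% of its change in bond order at the transition state, and C3-C2 stands at 40% of its change in bond order. On average the two forming bonds stand at 32% of their change in bond order, and this is an early transition state. Is there any intermediate to look for along the way? In the calculation, the path has a single stage.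

What of the bonds already present in partner A? The same structure has a C1-C8 bond order of 1.38 at the transition state, a C9-C3 bond order of 1.34 and a C8-C9 bond order of 1.42. The triple bond of partner B stands at a C5-C2 bond order of 2.29.

Now the direction of electron flow, which needs a number for each partner. Partner B has given up 0.09 e of charge at the transition state, and partner A has taken up 0.09 e of charge at the transition state. The frontier orbitals can be checked on the same question: the gap from the HOMO of partner A to the LUMO of partner B at B3LYP-D3(BJ)/def2-SVP, 8.1 eV, is larger than the gap from the HOMO of partner B to the LUMO of partner A at B3LYP-D3(BJ)/def2-SVP, 4.5 eV.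

Only the energies remain. The level is ωB97M-V/def2-TZVP//B3LYP-D3(BJ)/def2-SVP in the gas phase and the energies are given in free energy (harmonic, 1 M), unless something else is named; a barrier is counted from the complex of the two partners. What does bending each partner into shape cost, and what comes back from their contact? Here the 21.9 kcal/mol of electronic energy to distort partner A, the 17.0 kcal/mol of electronic energy to distort partner B and the electronic interaction energy of -19.0 kcal/mol between them add up to the barrier of 19.9 kcal/mol in electronic energy above the separated molecules at B3LYP-D3(BJ)/def2-SVP in the gas phase. How high is the climb from the complex? The calculation arrives at a barrier above the complex of the two partners, in free energy (harmonic, 1 M) at ωB97M-V/def2-TZVP//B3LYP-D3(BJ)/def2-SVP in the gas phase that comes to 33.4 kcal/mol. Where does the step end? The path closes with a -32.0 kcal/mol reaction energy between the minima at the two ends of the path, in free energy (harmonic, 1 M) at ωB97M-V/def2-TZVP//B3LYP-D3(BJ)/def2-SVP in the gas phase.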